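How high is the barrier of the step `CC(C)(C)c1cccc([CH:3]=[O+:7][BH3-:4])c1>>CC(C)(C)c1cccc([CH2:3][O:7][BH2:4])c1` at each level of theory used on its optimised structures, and what shift separates each of those levels from the level of the geometry?

The bond H4-C3 has to be made and the bond B4-H4 has to be broken. In the reactant, H4 is one of three hydrogens on B4, B4 is bonded to O7, and O7 is drawn with a double bond to C3. C3 also bears one hydrogen and the aryl ring, which has its tert-butyl group in the meta position. The drawing puts a formal positive charge on O7 and a formal negative charge on B4. In the product, C3 carries two hydrogens, B4 carries two, and neither O7 nor B4 has a formal charge. C3-O7 drops to a single bond. As drawn, from left to right, this step is a hydride shift from boron to carbon in the Lewis adduct of a borane and a carbonyl compound.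

The saddle point and the minima on both sides were optimised at B3LYP-D3(BJ)/def2-SVP in the gas phase, and every other level here is a single point on those geometries. What barrier does the level of the geometry give? What do the other levels give, and what shift does each one bring? Unless something else is named, an energy here is an electronic energy at B3LYP-D3(BJ)/def2-SVP in the gas phase, and a barrier is counted from the reactant at its lowest located minimum.

For the saddle point, the calculation finds a barrier of 16.1 kcal/mol in electronic energy above the reactant at its lowest located minimum at B3LYP-D3(BJ)/def2-SVP in the gas phase. Alongside it stands a reaction energy in electronic energy between the separate, relaxed molecules of the two sides at B3LYP-D3(BJ)/def2-SVP in the gas phase that comes to -29.7 kcal/mol.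

A single point with the same functional and a new basis set gives the step a barrier of 15.3 kcal/mol in electronic energy above the reactant at its lowest located minimum at B3LYP-D3(BJ)/def2-TZVP//B3LYP-D3(BJ)/def2-SVP in the gas phase. Beside that barrier comes a reaction energy in electronic energy between the separate, relaxed molecules of the two sides at B3LYP-D3(BJ)/def2-TZVP//B3LYP-D3(BJ)/def2-SVP in the gas phase that comes to -29.2 kcal/mol. In electronic energy in the gas phase, the change from B3LYP-D3(BJ)/def2-SVP to B3LYP-D3(BJ)/def2-TZVP//B3LYP-D3(BJ)/def2-SVP moves the barrier, counted from the reactant at its lowest located minimum, by 0.8 kcal/mol, which counts as about the same.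

A single point with the original basis set and another functional yields a barrier of 15.2 kcal/mol in electronic energy above the reactant at its lowest located minimum at ωB97X-D/def2-SVP//B3LYP-D3(BJ)/def2-SVP in the gas phase. For the two sides of the step there is a reaction energy in electronic energy between the separate, relaxed molecules of the two sides at ωB97X-D/def2-SVP//B3LYP-D3(BJ)/def2-SVP in the gas phase that comes to -33.0 kcal/mol. In electronic energy in the gas phase, the change from B3LYP-D3(BJ)/def2-SVP to ωB97X-D/def2-SVP//B3LYP-D3(BJ)/def2-SVP moves the barrier, counted from the reactant at its lowest located minimum, by 0.9 kcal/mol, which counts as about the same.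

With the basis set of the first single point and a third functional, the computed step has a barrier of 14.0 kcal/mol in electronic energy above the reactant at its lowest located minimum at ωB97M-V/def2-TZVP//B3LYP-D3(BJ)/def2-SVP in the gas phase. With it goes a reaction energy in electronic energy between the separate, relaxed molecules of the two sides at ωB97M-V/def2-TZVP//B3LYP-D3(BJ)/def2-SVP in the gas phase that comes to -32.5 kcal/mol. In electronic energy in the gas phase, the change from B3LYP-D3(BJ)/def2-SVP to ωB97M-V/def2-TZVP//B3LYP-D3(BJ)/def2-SVP lowers the barrier, counted from the reactant at its lowest located minimum, by 2.1 kcal/mol.

The remaining single point, with a functional and a basis set of its own, gives the saddle point a barrier of 13.8 kcal/mol in electronic energy above the reactant at its lowest located minimum at M06-2X/6-311+G(d,p)//B3LYP-D3(BJ)/def2-SVP in the gas phase. For the whole step it gives a reaction energy in electronic energy between the separate, relaxed molecules of the two sides at M06-2X/6-311+G(d,p)//B3LYP-D3(BJ)/def2-SVP in the gas phase that comes to -35.0 kcal/mol. In electronic energy in the gas phase, the change from B3LYP-D3(BJ)/def2-SVP to M06-2X/6-311+G(d,p)//B3LYP-D3(BJ)/def2-SVP lowers the barrier, counted from the reactant at its lowest located minimum, by 2.3 kcal/mol.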